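Notes to self on the methyl shift in `Cc1cc[nH]c1`, labelled `c1c[nH:2][cH:4][c:3]1[CH3:6]`. Read the drawing before anything else. The ring has five atoms, with N2 carrying a hydrogen. C4 sits directly next to N2 and carries one hydrogen. C3 is the neighbour of C4 on the other side and carries the methyl group, whose carbon is C6. So the methyl group is one position away from the carbon beside nitrogen.

The product is `C1=[C-:3][C@@H:4]([CH3:6])[NH:2][CH+]1`. Here C6 is attached to C4, which now has four single bonds and is a stereocentre. C3 is left with a formal negative charge, and the ring carbon on the other side of N2 is drawn with a formal positive charge. Bookkeeping: C6-C4 forms and C6-C3 breaks. The methyl carbon moves between two adjacent ring carbons, and at the saddle point the reacting atoms C3, C4 and C6 form a ring of three atoms.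

Questions to carry along: how high is the barrier for this shift, and how much does that number move when the level changes while the geometries stay put?

Convention for my energies: what follows is electronic energy at B3LYP-D3(BJ)/def2-SVP in the gas phase wherever nothing else is named, with each barrier counted from the minimum at the reactant end of the path. For the step as optimised, the calculation gives a barrier of 92.1 kcal/mol in electronic energy above the minimum at the reactant end of the path at B3LYP-D3(BJ)/def2-SVP in the gas phase. The product end is also of interest, given the separated formal charges in the drawing, and there the calculation gives a reaction energy of 66.8 kcal/mol in electronic energy between the minima at the two ends of the path at B3LYP-D3(BJ)/def2-SVP in the gas phase.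

Next, the same functional and basis set with the dispersion term left out. The calculation then gives a barrier of 92.7 kcal/mol in electronic energy above the minimum at the reactant end of the path at B3LYP/def2-SVP//B3LYP-D3(BJ)/def2-SVP in the gas phase, together with a reaction energy of 67.1 kcal/mol in electronic energy between the minima at the two ends of the path at B3LYP/def2-SVP//B3LYP-D3(BJ)/def2-SVP in the gas phase. As for the correction itself, at B3LYP-D3(BJ)/def2-SVP, in electronic energy, the D3(BJ) dispersion term moves the barrier, counted from the minimum at the reactant end of the path, by 0.5 kcal/mol, which counts as about the same.

Then the remaining level, again as single points. Here the calculation gives a barrier of 87.3 kcal/mol in electronic energy above the minimum at the reactant end of the path at ωB97M-V/def2-TZVP//B3LYP-D3(BJ)/def2-SVP in the gas phase. For the product end it gives a reaction energy of 63.7 kcal/mol in electronic energy between the minima at the two ends of the path at ωB97M-V/def2-TZVP//B3LYP-D3(BJ)/def2-SVP in the gas phase. For the comparison of barriers, set against B3LYP-D3(BJ)/def2-SVP, ωB97M-V/def2-TZVP//B3LYP-D3(BJ)/def2-SVP lowers the barrier, counted from the minimum at the reactant end of the path, by 4.8 kcal/mol, both in electronic energy in the gas phase.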